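Let us begin at the reactant end of the path, before any bond has started to change, and look at the whole step as drawn: `Clc1ccccc1[C@H:8]1[CH:4]=[CH:6][CH2:3]1>>Clc1ccccc1/[CH:8]=[CH:4]/[CH:6]=[CH2:3]`. As drawn, from left to right, this step is an electrocyclic ring opening of a cyclobutene.

What do you see in the reactant, `Clc1ccccc1[C@H:8]1[CH:4]=[CH:6][CH2:3]1`? A four-membered carbon ring with one double bond in it, and a benzene ring attached as a substituent. Now put the labels on. The four-membered ring runs C8, C4, C6, C3 and back to C8. C4 and C6 are the two carbons of the ring double bond, and each carries one hydrogen. C3 is a methylene carbon, with two hydrogens and no other group. C8 is the substituted carbon: it bears one hydrogen and the aryl group, and it is a stereocentre as drawn. What does that aryl group carry? A chlorine, on the ring carbon right beside the one bonded to C8, the ortho position.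

And the product, `[CH2:3]=[CH:6]/[CH:4]=[CH:8]/c1ccccc1Cl`? An open chain of the same four carbons, in the same sequence C8, C4, C6, C3, drawn as a diene. The aryl group stays on C8, which is now one end of the chain, and C3 is the methylene end at the other. The double bond between C8 and C4 is drawn trans.

Which bonds change on the way? You can read each of them off by comparing the two drawings. C8-C3 breaks: this is the bond that joins the substituted carbon to the methylene carbon, and it is the one bond lost. C8-C4 rises to a double bond. C6-C3 rises to a double bond. C4-C6 drops to a single bond. The bonds of the aryl group and its chlorine are drawn alike on both sides.

Where on this path, then, does the saddle point lie, and how far has C8-C3 come there?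

Counted from the minimum at the reactant end of the path, the energies are electronic, at B3LYP-D3(BJ)/def2-SVP in the gas phase; how far a bond has come is measured by the share made of its change in Wiberg bond order from end to end of the path. The barrier comes to 28.0 kcal/mol, the reaction energy to -12.4 kcal/mol. The saddle point in numbers: C8-C3 2.15 Å (bond order 0.57). The 210 steps of its class, computed alike, have a median of 45% for how far the breaking bond has come at the saddle point, and eight of ten lie between 41% and 49%; here it is 45%: this step lies inside that span. Up to a reaction energy of -9.5 kcal/mol, their median, these steps make up the more downhill half, with saddle points at a median of 46%; the other half at 43%: in this class the two halves do not part clearly; this step is of the more downhill half. Beside two other classes computed alike, from the most downhill on, each with its median reaction energy and the median of how far the bonds have come at its saddle points: 123 steps of the kind a 1,3-dipolar cycloaddition of an azomethine ylide to an alkyne: -67.2 kcal/mol, 21%; 195 steps of the kind a rearrangement of an isocyanide to a nitrile: -19.3 kcal/mol, 61%; this step's own class, 210 steps: -9.5 kcal/mol, 45%.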